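Look at the groups on and next to the reacting atoms in this reaction: `O=[S@:6]1[CH2:7][C:5](Oc2ccccc2)=[CH:8][CH2:2][O:9]1>>O=[S:6]=[O:9].c1ccc(O[C:5](=[CH2:7])[CH:8]=[CH2:2])cc1`. As drawn, from left to right, this step is a retro-hetero-Diels-Alder loss of sulfur dioxide from a sultine to a diene.

What do you see on the left? You see one molecule, a six-membered ring made of S6, C7, C5, C8, C2 and O9, with a double bond between C5 and C8. A phenoxy group sits on C5, and C8 carries one hydrogen. C7 and C2 are methylene carbons: C7 is bonded to S6, and C2 is bonded to O9. S6 also carries an oxygen outside the ring, joined by a double bond, and S6 is drawn as a stereocentre.

And on the right? You see two molecules. One is sulfur dioxide, made of S6, O9 and that outer oxygen. The other is the diene, a chain of four carbons running C7, C5, C8, C2.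

Which bonds are gone? C7-S6 breaks, and C2-O9 breaks. Which are new? No bond joins a pair of atoms that was unbonded on the left. The change lies in bonds already there: C7-C5 rises to a double bond, C8-C2 rises to a double bond, O9-S6 rises to a double bond, and C5-C8 drops to a single bond.

Reaction energies are differences between the separate, relaxed molecules of the two sides; one set of geometries, optimised at B3LYP-D3(BJ)/def2-SVP, serves both levels; the energies are electronic, in the gas phase. For this step the calculation gives a reaction energy of 16.7 kcal/mol at B3LYP-D3(BJ)/def2-SVP and of 9.5 kcal/mol at ωB97M-V/def2-TZVP; that is a shift of -7.2 kcal/mol. For this class (326 counted steps), shifts run from -6.9 kcal/mol to -4.1 kcal/mol in eight cases of ten, with a median of -5.8 kcal/mol; this step, one of those counted, lies under that span. For a further step in this class, the estimate of the reaction energy at ωB97M-V/def2-TZVP is the value at B3LYP-D3(BJ)/def2-SVP less 5.8 kcal/mol, usually to within 1.7 kcal/mol (how far the span above reaches from its median); what the margin covers is the shift's spread among the counted steps, not the error of either level. For this step the rule yields 16.7 kcal/mol less 5.8 kcal/mol, that is 10.9 kcal/mol, where ωB97M-V/def2-TZVP gives 9.5 kcal/mol; 1.4 kcal/mol apart, inside the margin; a step beyond the span's end nearer the median can still lie inside the margin, which is the span's longer side.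

How often such an estimate holds was counted on some computed cases of the class; for further cases it may hold less often.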